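Question: from the drawn structures alone, how high is the barrier of this ring closure, how long are the two new bonds at the saddle point, and where on the path does that saddle point lie?

The forecaster could see the two molecules, the list of bonds that change, the method and the medium. It could see no energy, no distance and no bond order from the calculation. The drawn structures say this much: partner A is `[CH2:6]=[N+:7]=[N-:3]`, which bears N3, C6 and N7, and partner B is `[CH2:8]=[C:5](C)S(C)(=O)=O`, which bears C5 and C8. C6 is the methylene end of partner A and N3 is its terminal nitrogen, with N7 between them. In partner B, C8 is the unsubstituted methylene end of the double bond, while C5 bears a methyl group and the methylsulfonyl group. The bond C6-C8 forms and the bond N3-C5 forms, so a five-membered ring closes, as in `C[C@:5]1(S(C)(=O)=O)[CH2:8][CH2:6][N:7]=[N:3]1`. In the drawing, C8-C5 and C6-N7 each drop to a single bond.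

The forecaster reasoned that the methylsulfonyl group would draw electron density out of the alkene and make C8 its electrophilic site. It thought that partner A would be nucleophilic at C6. The forecaster concluded that the filled orbital of partner A should meet the empty orbital of partner B chiefly between these two carbons. On the distances, the forecaster expected a moderately long C6-C8 contact at the saddle point. It expected the N3-C5 contact to be considerably longer, since it judged N3 the less reactive terminus and C5 the more heavily substituted carbon. For the barrier, the forecaster argued that an electron-poor alkene and a small, reactive three-atom partner should give a low value for a cycloaddition. It thought that the two substituents on C5 would push this value up somewhat. The forecaster assumed that the starting complex would be stabilised by a weak electrostatic contact. With both new bonds expected to be distant from their final lengths, the forecaster pictured a saddle point lying early on the path.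

Now the calculation, geometry first. According to it, the path has a single stage, and the reacting atoms form a ring of five atoms at the saddle point. The optimised saddle point has a C6-C8 distance of 2.20 Å at the transition state. The forecast of 2.20 Å for C6-C8 was exactly right, which counts as a hit. The other new contact in the same structure shows an N3-C5 distance of 2.42 Å. For this nitrogen-carbon contact, the forecast of 2.65 Å for N3-C5 was 0.23 Å too long.

The next question is the height of the climb, and it needs a convention: unless something else is named, an energy here is an electronic energy at ωB97M-V/def2-TZVP on geometries from B3LYP-D3(BJ)/def2-SVP in the gas phase, and a barrier is counted from the complex of the two partners. Counted in this way, the computed path has a 17.1 kcal/mol barrier in electronic energy above the complex of the two partners at ωB97M-V/def2-TZVP//B3LYP-D3(BJ)/def2-SVP in the gas phase. As for the height, the blind forecast of 12.5 kcal/mol for the barrier in electronic energy above the complex of the two partners at ωB97M-V/def2-TZVP//B3LYP-D3(BJ)/def2-SVP in the gas phase was 4.6 kcal/mol too low.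

What remains is the place of the saddle point on the path, which is read from bond orders; the bond orders are of Wiberg's kind, in the IAO basis and the charges are IAO charges, at B3LYP-D3(BJ)/def2-SVP. In these terms, C6-C8 stands at 36% of its change in bond order at the transition state, and N3-C5 stands at 24% of its change in bond order. Over both bonds, the two forming bonds have made 30% of their change in bond order on average. Concerning the position, the blind forecast that the transition state would be early holds: this is an early transition state.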